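Take the step as drawn: `FC(F)(F)[CH2:2]/[CH:10]=[CH:11]\[CH:9]=[CH:7]/[CH:1]=[CH2:8]>>FC(F)(F)/[CH:2]=[CH:10]/[CH:11]=[CH:9]\[CH:7]=[CH:1]/[CH3:8]`. What sits at the reacting atoms? C2 is a saturated carbon: it carries the trifluoromethyl group, the hydrogen H2, another hydrogen and C10 of the chain. At the other end of that chain stands C8, a methylene end with two hydrogens, doubly bonded to C1. The step drawn here, read from left to right, is a [1,7]-sigmatropic hydrogen shift.

Now walk along the reactant, an open chain of eight carbons if you count the trifluoromethyl carbon. Starting from C2, what do you meet? You pass the single bond C2-C10, the double bond C10-C11, the single bond C11-C9, the double bond C9-C7, the single bond C7-C1 and then the double bond C1-C8. That makes three double bonds alternating with single bonds, and all of them lie between C2 and C8.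

Which bonds must change? H2 leaves C2, and H2-C2 breaks. H2 arrives at C8, and H2-C8 forms. That is one bond formed and one broken, with the hydrogen passing from one end of a stretch of seven carbons to the other. What about the bonds in between? C10-C11 drops to a single bond, C9-C7 drops to a single bond, and C1-C8 drops to a single bond. C2-C10 rises to a double bond, C11-C9 rises to a double bond, and C7-C1 rises to a double bond.

What is new in the product? C8 now bears three hydrogens, one of them the former H2, and is a methyl group on C1. C2 now bears the trifluoromethyl group and one hydrogen, and it is doubly bonded to C10. Neither molecule holds a ring, and neither carries a formal charge.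

Barriers from the reactant at its lowest located minimum, in electronic energy, in the gas phase, on geometries optimised at B3LYP-D3(BJ)/def2-SVP. Between B3LYP-D3(BJ)/def2-SVP and ωB97M-V/def2-TZVP this step's barrier moves by +6.9 kcal/mol: from 21.2 kcal/mol to 28.1 kcal/mol. Of its class 210 steps are computed alike: for them that move has a median of +6.5 kcal/mol, and eight of ten lie between +5.6 kcal/mol and +7.4 kcal/mol: this step lies inside that span. The barrier at B3LYP-D3(BJ)/def2-SVP with the class's median added came within 0.9 kcal/mol of the barrier at ωB97M-V/def2-TZVP in eight of ten or more of these steps: allow for as much on a next step of the class. For this step too the sum came within the allowance: 27.7 kcal/mol, 0.4 kcal/mol from its barrier at ωB97M-V/def2-TZVP; taken as it is, the barrier at B3LYP-D3(BJ)/def2-SVP misses that at ωB97M-V/def2-TZVP by 6.9 kcal/mol; this step is one of the 210 steps counted.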